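Here is the starting material as drawn: `C[B:2](C)[C@H:1]1[CH:7]=[CH:4][CH:9]=[C:6]1c1ccccc1F`. C1 is the ring carbon that holds a hydrogen and the dimethylboryl group, and B2 is tied to it by a single bond. The ring has five carbons. As drawn, the double bonds are C7-C4 and C9-C6. C1 has two neighbours in the ring, and they are not alike. C7 carries only a hydrogen. C6 carries the aryl ring with its ortho fluorine. For anyone planning to use this compound, the practical question is where boron ends up.

Boron can step from C1 to either neighbour. Both paths break the same bond, B2-C1, and they differ in where boron lands. The two methyls stay on boron and the aryl ring stays on C6 throughout.

The shift away from the group is drawn as `C[B:2](C)[C@H:1]1[CH:7]=[CH:4][CH:9]=[C:6]1c1ccccc1F>>C[B:2](C)[C@@H:7]1[CH:1]=[C:6](c2ccccc2F)[CH:9]=[CH:4]1`. Here B2-C7 forms and B2-C1 breaks. C1-C6 and C4-C9 rise to double bonds, while C7-C4 and C9-C6 drop to single bonds. The product is `CB(C)[C@H]1C=CC(c2ccccc2F)=C1`, with the aryl ring on a double-bonded carbon.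

The shift onto the substituted carbon is drawn as `C[B:2](C)[C@H:1]1[CH:7]=[CH:4][CH:9]=[C:6]1c1ccccc1F>>C[B:2](C)[C@@:6]1(c2ccccc2F)[CH:1]=[CH:7][CH:4]=[CH:9]1`. Here B2-C6 forms and B2-C1 breaks. C1-C7 and C9-C4 rise to double bonds, while C6-C9 and C4-C7 drop to single bonds. The product is `C[B:2](C)[C:6]1(c2ccccc2F)[CH:1]=[CH:7][CH:4]=[CH:9]1`, in which C6 holds both boron and the aryl ring and has no hydrogen.

From these structures alone, the forecaster reasoned that the question would be which neighbour makes the better landing site. The forecaster argued that landing on C6 would create a quaternary centre bearing both the aryl ring and the boryl group. It reasoned that the ortho fluorine would push the aryl ring out of plane and into the methyls on boron. The forecaster expected that the ring would be twisted away from conjugation with the diene on the way to C6. The forecaster thought that C7 would be a bare landing site and that the aryl ring would stay conjugated with the remaining diene on that route. The forecaster expected that the shift away from the group would have the lower barrier. It guessed a size for the gap as well.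

The level is ωB97M-V/def2-TZVP//B3LYP-D3(BJ)/def2-SVP in the gas phase and the energies are given in electronic energy, unless something else is named; a barrier is counted from the reactant at its lowest located minimum. On the two barriers, the blind forecast that the shift away from the group path would have the lower barrier holds: the barrier in electronic energy above the reactant at its lowest located minimum at ωB97M-V/def2-TZVP//B3LYP-D3(BJ)/def2-SVP in the gas phase on the shift away from the group path, 4.7 kcal/mol, is lower than that on the shift onto the substituted carbon path, 7.5 kcal/mol. The blind forecast of 3.0 kcal/mol for the gap by which the shift away from the group path would lie below the other, both barriers taken in electronic energy above the reactant at its lowest located minimum at ωB97M-V/def2-TZVP//B3LYP-D3(BJ)/def2-SVP in the gas phase, came out 0.2 kcal/mol too large, which counts as a hit.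

Counting the gap directly, the barrier in electronic energy above the reactant at its lowest located minimum at ωB97M-V/def2-TZVP//B3LYP-D3(BJ)/def2-SVP in the gas phase of the shift onto the substituted carbon path lies 2.8 kcal/mol above that of the shift away from the group path, and the shift away from the group path is favoured over the shift onto the substituted carbon path, of the paths computed.

Now to the transition states themselves. Charges are IAO charges and bond orders are Wiberg bond orders in the IAO basis, at B3LYP-D3(BJ)/def2-SVP. The transition state is central in both paths. For the two bonds to boron and the atoms at either end of the move, the two paths are about the same in the mean share of their change in bond order that the two forming and breaking bonds have made, the charge on B2, the charge on C1 and the synchronicity, all at the transition state. At the arriving carbon, the calculation has C7 with a charge of -0.20 e at the transition state of the shift away from the group path, and beside it C6 with a charge of -0.06 e at the transition state of the shift onto the substituted carbon path.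

Now the two products. The reaction energy in electronic energy between the separate, relaxed molecules of the two sides at ωB97M-V/def2-TZVP//B3LYP-D3(BJ)/def2-SVP in the gas phase on the shift onto the substituted carbon path, 4.6 kcal/mol, is higher than that on the shift away from the group path, 2.7 kcal/mol.

One last pair of barriers belongs to the geometry optimisations themselves: the barrier in electronic energy above the reactant at its lowest located minimum at B3LYP-D3(BJ)/def2-SVP in the gas phase on the shift away from the group path, 6.0 kcal/mol, is lower than that on the shift onto the substituted carbon path, 10.1 kcal/mol.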